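`COC[N:1]=[N+:9]=[N-:4].C[C:5](CO)=[CH2:7]>>COC[N:1]1[N:9]=[N:4][C@@:5](C)(CO)[CH2:7]1`

`COC[N:1]=[N+:9]=[N-:4].C[C:5](C=O)=[CH2:7]>>COC[N:1]1[N:9]=[N:4][C@:5](C)(C=O)[CH2:7]1`

Each of the two reactions drawn here, read from left to right, is a 1,3-dipolar cycloaddition of an azide to an alkene.

The single change between the two structures is the group on C5: a hydroxymethyl group in the hydroxymethyl member, a formyl group in the formyl member. All else is common to both reactions. The azide is methoxymethyl azide, a chain of three nitrogens, N1, N9 and N4, with N1 bonded to the methylene carbon of the methoxymethyl group and N4 at the open end of the chain. The alkene has a terminal methylene carbon, C7, doubly bonded to C5, and C5 also bears a methyl group. Two new bonds form, N1-C7 and N4-C5, and no two atoms bonded in the reactants end up apart. C7-C5 drops to a single bond, and N1-N9 drops to a single bond. The varied group stands directly on C5, a reacting atom and one end of the new N4-C5 bond. Each product is a triazoline, a five-membered ring of N1, N9, N4, C5 and C7, with a double bond between N9 and N4. In it, C5 is a stereocentre bonded to N4, C7, the methyl group and the varied group, which stands outside the ring, unchanged as drawn.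

Gaps of 1.0 kcal/mol or less are left uncalled; the two barriers have the same kind of zero: the separated molecules; one set of geometries, from B3LYP-D3(BJ)/def2-SVP, serves both levels; the numbers compared are electronic energies in the gas phase. At M06-2X/def2-TZVP the calculation gives 22.5 kcal/mol for the hydroxymethyl member and 20.0 kcal/mol for the formyl member; the formyl member's is the lower by 2.5 kcal/mol. At ωB97M-V/def2-TZVP one finds a barrier of 20.0 kcal/mol for the hydroxymethyl member and of 17.8 kcal/mol for the formyl member, a gap of 2.2 kcal/mol with the formyl member as the lower. The hydroxymethyl member's barrier moves by -2.5 kcal/mol from M06-2X/def2-TZVP to ωB97M-V/def2-TZVP, the formyl member's by -2.2 kcal/mol; the formyl member's barrier less the hydroxymethyl member's makes a gap of -2.5 kcal/mol before the change and of -2.2 kcal/mol after, a move of 0.3 kcal/mol. Across 648 counted pairs of 640 reactions in this class, by size, the median move is 2.3 kcal/mol for a barrier and 0.2 kcal/mol for a gap, and eight gaps of ten move by 0.4 kcal/mol or less; the order that is called at M06-2X/def2-TZVP, in 374 pairs, stands at ωB97M-V/def2-TZVP in 353, is turned round in none and is too close to call in 21; this pair is among those counted. As for a further pair of this class, what the gap is at M06-2X/def2-TZVP serves as the estimate at ωB97M-V/def2-TZVP, and eight of ten stay within 0.4 kcal/mol of that; the barriers themselves move at least twice as far: 2.3 kcal/mol in the median against 0.2 kcal/mol; what is counted is what the change of level does to a pair's gap, not the error of either level. The gap of this pair moves by 0.3 kcal/mol, which lies within the 0.4 kcal/mol that covers eight cases of ten; the order of the two holds, with the formyl member the lower at M06-2X/def2-TZVP as at ωB97M-V/def2-TZVP.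

How often such an estimate holds was counted on some computed cases of the class; for further cases it may hold less often.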